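`CN[C@H:9]([C:4]#[N:5])[CH2:2][OH:6]`

Notes to self on a matched pair. Both reactants carry three groups on C9: the cyano group through C4, the hydroxymethyl arm through C2, and a nitrogen substituent. In the methylamino member, `CN[C@H:9]([C:4]#[N:5])[CH2:2][OH:6]`, that nitrogen bears a methyl group; in the amino member, `N[C@H:9]([C:4]#[N:5])[CH2:2][OH:6]`, it bears hydrogen only. C9 is a reacting atom, the nitrogen sits next to it, and the methyl group is one atom further out.

What the drawn reaction demands, written for the methylamino member: `CN[C@H:9]([C:4]#[N:5])[CH2:2][OH:6]>>CN[CH:9]=[C:4]=[NH:5].[O:6]=[CH2:2]`. N5-H6 forms, O6-H6 breaks and C9-C2 breaks. C2-O6 rises to a double bond, C9-C4 rises to a double bond, and C4-N5 drops from a triple to a double bond. The reacting atoms H6, O6, C2, C9, C4 and N5 make a ring of six at the transition state.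

A forecaster who saw only the structures reasoned that C9 would flatten at the transition state and that electron density would be pulled from it toward the nitrile. It reasoned that the lone pair of the neighbouring nitrogen would feed into this centre. The methyl group should make that nitrogen give more, so the forecaster expected extra help for the methylamino transition state. The forecaster thought the methyl group was too remote from the ring to add any cost. It therefore expected the methylamino barrier to be the lower one.

Convention for the energies: what follows is electronic energy at ωB97X-D3/def2-TZVP in the gas phase wherever nothing else is named, with each barrier counted from the reactant as the data set optimised it. The energies at ωB97X-D3/def2-TZVP are those of the data set of Grambow, Pattanaik and Green; the set checked for each saddle point that the motion of the imaginary mode fits the bonds that change and reports no path followed down from any of them; bond orders, charges and any energy named at B3LYP-D3(BJ)/def2-SVP are ours, on the data set's geometries. On the two barriers, the barrier in electronic energy at ωB97X-D3/def2-TZVP in the gas phase (above the reactant as the data set optimised it) of the methylamino member and that of the amino member lie 0.1 kcal/mol apart, which counts as about the same. On the ranking of the pair: the blind forecast that the methylamino member would have the lower barrier does not hold: the barrier in electronic energy at ωB97X-D3/def2-TZVP in the gas phase (above the reactant as the data set optimised it) for the amino member, 55.2 kcal/mol, and that for the methylamino member, 55.3 kcal/mol, are about the same.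

Now the two saddle points, one picture each. For the quantities used there, the charges are IAO charges and the bond orders are of Wiberg's kind, in the IAO basis, at B3LYP-D3(BJ)/def2-SVP on the data set's geometries. For the hydrogen transfer, at the transition state of the methylamino member, O6-H6 and N5-H6 are about equally far along, and at the transition state of the amino member, O6-H6 and N5-H6 are about equally far along. On where the saddle point sits, the transition state is late in both members. Across the reacting atoms, the two members are about the same in the mean share of their change in bond order that the three forming and breaking bonds have made, the charge on H6, the charge on O6, the charge on C2, the charge on C9, the charge on N5 and the synchronicity, all at the transition state. Next the energy between the two sides, one member per line. The calculation gives a reaction energy of 43.1 kcal/mol in electronic energy at ωB97X-D3/def2-TZVP in the gas phase (between the two sides as the data set optimised them) for the methylamino member. It gives a reaction energy of 42.8 kcal/mol in electronic energy at ωB97X-D3/def2-TZVP in the gas phase (between the two sides as the data set optimised them) for the amino member. Side by side, the calculation finds that the reaction energy in electronic energy at ωB97X-D3/def2-TZVP in the gas phase (between the two sides as the data set optimised them) for the amino member, 42.8 kcal/mol, and that for the methylamino member, 43.1 kcal/mol, are about the same.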